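B: Which carbon of the allyl group does the aryl radical bond to, and at what cost?

A: The step as drawn is `C([CH:2]=[CH2:9])Oc1c(ccc([c:8]1)C)NC(=O)Nc1ccccc1>>O=C(Nc1ccccc1)Nc1c2[c:8]([CH2:9][CH:2]CO2)c(cc1)C`. C9-C8 forms, and C9-C2 falls to a single bond.

B: Where does the unpaired electron sit on each side?

A: In the reactant it sits on C8, and in the product it sits on C2. What happens here is an attack of an aryl radical on an allyl group that makes a six-membered ring.

B: Which groups stand next to C8?

A: One neighbour of C8 is the ring carbon bearing the methyl group. The other is the ring carbon bearing the oxygen of the allyl ether.

B: Does the urea group take part?

A: As drawn, none of its bonds forms or breaks.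

B: How long are C9-C8 and C9-C2 in the transition state?

A: The computed structure shows C9-C8 of length 2.31 Å at the saddle, with C9-C2 of length 1.34 Å at the saddle.

B: And what are the lengths on the two sides?

A: For C9-C2 the calculation returns C9-C2 at 1.32 Å at the path's start and C9-C2 at 1.48 Å at the path's product end. For the new bond there is C9-C8 at 1.51 Å at the path's end.

B: How high is the barrier?

A: For the energies, barriers count from the minimum at the start of the path, as gas-phase free energy (Grimme's treatment of low modes, at 298 K and 1 atm). The neural network potential OrbMol v2 supplied geometries and energies. This step has a barrier of 8.2 kcal/mol. One starting conformer underlies the barrier.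

B: And what is the balance between the two sides?

A: The computed step comes with a -37.0 kcal/mol reaction energy, between the minima at either end. The potential was trained to match ωB97M-V in def2-TZVPD.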